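`C1C[N+:7]([O-:8])=[CH:1]C1.C/[CH:5]=[CH:2]/CO`

The bonds to make are C1-C2 and O8-C5, and the reaction as drawn is `C1C[N+:7]([O-:8])=[CH:1]C1.C/[CH:5]=[CH:2]/CO>>C[C@H:5]1[O:8][N:7]2CCC[C@H:1]2[C@@H:2]1CO`.

As drawn, from left to right, this step is a 1,3-dipolar cycloaddition of a nitrone to an alkene.

As a synthetic chemist, I start with the drawing. The five-membered ring on the left has N7 with a formal plus charge, O8 on N7 with a formal minus charge, and a double bond between N7 and C1. In the alkene, C5 bears the methyl group and C2 bears the hydroxymethyl group. In the product, O8 is bonded to C5 and C1 is bonded to C2, and a new ring of five atoms closes through C5, O8, N7, C1 and C2. No bond breaks outright. C1-N7 drops to a single bond, and C2-C5 drops to a single bond.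

What I want from the calculation is a height for this step. The saddle point and the minima on both sides were optimised at B3LYP-D3(BJ)/def2-SVP in the gas phase. This saddle point is endo, with the methyl group as the reference, and its reacting atoms form a ring of five atoms. The three other levels are single points on those same structures. How far does the barrier shift at each of them? How high is the barrier at each level? And how much energy lies between the two sides of the reaction?

Unless something else is named, an energy here is an electronic energy at B3LYP-D3(BJ)/def2-SVP in the gas phase and a barrier is counted from the separated molecules.

The first level to take keeps the basis set of the geometry's own level. Set against B3LYP-D3(BJ)/def2-SVP, B3LYP/def2-SVP//B3LYP-D3(BJ)/def2-SVP raises the barrier, counted from the separated molecules, by 8.9 kcal/mol; both barriers are in electronic energy in the gas phase. The next one swaps only the basis set. Set against B3LYP-D3(BJ)/def2-SVP, B3LYP-D3(BJ)/6-31G(d)//B3LYP-D3(BJ)/def2-SVP moves the barrier, counted from the separated molecules, by 0.3 kcal/mol: the two values count as about the same; both barriers are in electronic energy in the gas phase. The last one has another name throughout, in the method and in the basis set. Set against B3LYP-D3(BJ)/def2-SVP, ωB97X-D/6-311+G(d,p)//B3LYP-D3(BJ)/def2-SVP raises the barrier, counted from the separated molecules, by 5.8 kcal/mol; both barriers are in electronic energy in the gas phase.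

Now the barriers themselves, in the same order. The reference value is an 8.7 kcal/mol barrier at B3LYP-D3(BJ)/def2-SVP in the gas phase, in electronic energy, above the separated molecules. The first single point gives a 17.6 kcal/mol barrier at B3LYP/def2-SVP//B3LYP-D3(BJ)/def2-SVP in the gas phase, in electronic energy, above the separated molecules. The second brings a 9.0 kcal/mol barrier at B3LYP-D3(BJ)/6-31G(d)//B3LYP-D3(BJ)/def2-SVP in the gas phase, in electronic energy, above the separated molecules. The third comes out with a 14.5 kcal/mol barrier at ωB97X-D/6-311+G(d,p)//B3LYP-D3(BJ)/def2-SVP in the gas phase, in electronic energy, above the separated molecules.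

That leaves the two ends of the reaction, the two starting molecules on one side and the fused product on the other. The structures from the geometry's own level give a -32.7 kcal/mol reaction energy at B3LYP-D3(BJ)/def2-SVP in the gas phase, in electronic energy, between the separate, relaxed molecules of the two sides. The first single point yields a -23.9 kcal/mol reaction energy at B3LYP/def2-SVP//B3LYP-D3(BJ)/def2-SVP in the gas phase, in electronic energy, between the separate, relaxed molecules of the two sides. The second brings a -34.1 kcal/mol reaction energy at B3LYP-D3(BJ)/6-31G(d)//B3LYP-D3(BJ)/def2-SVP in the gas phase, in electronic energy, between the separate, relaxed molecules of the two sides. The third comes out with a -33.6 kcal/mol reaction energy at ωB97X-D/6-311+G(d,p)//B3LYP-D3(BJ)/def2-SVP in the gas phase, in electronic energy, between the separate, relaxed molecules of the two sides.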